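How high is the barrier to turning the difluorophenyl ring about its bond to the ring nitrogen of this quinolone? The answer begins with the drawing.

`C[C@@H]1CN(c2c(F)c(N)c3c(=O)c(C(=O)O)[cH:6][n:7](-[c:8]4[c:1]([F:2])cc(F)c[cH:4]4)[c:10]3[cH:9]2)CCN1`

The moving part is N7-C8, which joins the ring nitrogen of the quinolone core to the phenyl ring. The core also carries a ring carbonyl, a carboxylic acid, an amino group, a fluorine and a methylpiperazine ring, and the phenyl ring bears its other fluorine at the para position. The step is a rotation about the bond between two aromatic rings, by way of the flat form. Next to the axis, C10 belongs to a fused ring, C6 bears a hydrogen, C1 bears a fluorine and C4 bears a hydrogen. At the transition state C10 faces C4 and C6 faces C1. Only this passage was computed, not the one that brings C10 past C1.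

Before any calculation, the forecaster judged the flat form, with F2 facing H6 and H4 facing H9, to be the gentler arrangement, as it keeps the fluorine away from the tighter peri site. The forecaster still took this form to be strained, reading the H4 and H9 pair as the crowded flat form of a phenyl group on the alpha position of naphthalene, and noting that the short nitrogen-carbon bond pushes the rings closer together than in a biaryl. The contact between F2 and H6 struck the forecaster as further repulsion, only partly softened by a weak attraction to the slightly positive H6, which sits on an electron-poor carbon next to nitrogen. Conjugation, the forecaster reasoned, offers little compensation, as the nitrogen lone pair is committed to the vinylogous amide and carbonyl system. The forecaster counted on splayed ring angles and buckled rings to relieve some strain, and set the barrier with that relief in mind. For the start, the forecaster pictured a strongly twisted form short of perpendicular, with the ortho fluorine and peri hydrogen pressing towards a large angle while residual conjugation and the small H4 allowed some departure from it.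

The calculation rests on the following setting. The medium is the gas phase, the energy electronic, the zero the starting minimum. OrbMol v2 is a neural network potential trained on ωB97M-V/def2-TZVPD energies and forces; only one starting conformer was followed. Start and end differ by 0.0 kcal/mol and count as level. Between them the path crosses a saddle point 18.7 kcal/mol above the start.

The geometry along the path comes next. The twist about N7-C8 is about 85° in the form it leaves, 13° at the transition state and about 85° in the form it reaches. The dihedral angle C10-N7-C8-C1 measures 158° at the transition state. The angle C10-N7-C8 moves from 120° through 123° at the transition state to 120°. N7-C8 stays at 1.43 Å throughout. On the edge carrying C10 and C4, the nearest approach on that side is H9···H4 at 1.88 Å. H6···F2 at 2.10 Å is the closest contact on its side at the transition state.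

Setting the forecast beside these results gives its verdicts. The guess for the barrier, 14.0 kcal/mol, lay 4.7 kcal/mol too low. The guess for the twist at the start, 70°, lay about 15° too narrow.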